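Look at the two molecules as drawn, and start with the groups around the reacting atoms. The diene `C[C:3]1=[CH:4]C[CH:2]=[CH:1]1` is a five-membered ring. It has a methyl group on C3, and C3 stands right beside C4, one of the two carbons that react. The other reacting carbon, C2, bears no substituent, and neither does its neighbour C1. Now the dienophile `O=C[C:8](Br)=[CH2:5]`. Here C8 carries both the bromine and the formyl group, while C5 is a plain methylene end.

What can these two molecules do? There are two ways to pair the ends. C4 can bond to C5 and C2 to C8, and those are the para paths. Or C4 can bond to C8 and C2 to C5, and those are the meta paths. Each pairing goes by two names, endo and exo, which gives you four paths from the same two molecules. On every one of them two bonds form, C3-C1 rises to a double bond, and C4-C3, C1-C2 and C5-C8 each drop to a single bond. At each transition state the reacting atoms form a ring of six atoms. Written out with its labels, the endo para path is `C[C:3]1=[CH:4]C[CH:2]=[CH:1]1.O=C[C:8](Br)=[CH2:5]>>C[C:3]1=[CH:1][C@@H:2]2C[C@H:4]1[CH2:5][C@:8]2(Br)C=O`, and the endo meta path is `C[C:3]1=[CH:4]C[CH:2]=[CH:1]1.O=C[C:8](Br)=[CH2:5]>>C[C:3]1=[CH:1][C@H:2]2C[C@@H:4]1[C@@:8](Br)(C=O)[CH2:5]2`.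

What do you need to find out? How far has each new bond come at its transition state? How high is each barrier? Does the para or meta pairing separate the paths, or do the names endo and exo?

One convention before we touch the bonds: the bond orders are of Wiberg's kind, in the IAO basis and the charges are IAO charges, at B3LYP-D3(BJ)/def2-SVP. Begin with the endo para path, whose saddle point shows lengths of 2.00 Å for C4-C5 and 2.84 Å for C2-C8 at the transition state of the endo para path. Swap the pairing and you meet lengths of 2.84 Å for C4-C8 and 1.97 Å for C2-C5 at the transition state of the endo meta path. Next comes lengths of 2.00 Å for C4-C5 and 2.79 Å for C2-C8 at the transition state of the exo para path. Then you find lengths of 2.75 Å for C4-C8 and 1.98 Å for C2-C5 at the transition state of the exo meta path.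

How high are these points? Now the energies, with one convention for all of them: what follows is electronic energy at ωB97M-V/def2-TZVP on geometries from B3LYP-D3(BJ)/def2-SVP in the gas phase wherever nothing else is named, with each barrier counted from the separated molecules. The endo para path has a barrier of 8.7 kcal/mol in electronic energy above the separated molecules at ωB97M-V/def2-TZVP//B3LYP-D3(BJ)/def2-SVP in the gas phase on the endo para path. The endo meta path has a barrier of 10.1 kcal/mol in electronic energy above the separated molecules at ωB97M-V/def2-TZVP//B3LYP-D3(BJ)/def2-SVP in the gas phase on the endo meta path. The exo para path has a barrier of 9.4 kcal/mol in electronic energy above the separated molecules at ωB97M-V/def2-TZVP//B3LYP-D3(BJ)/def2-SVP in the gas phase on the exo para path. The exo meta path has a barrier of 10.5 kcal/mol in electronic energy above the separated molecules at ωB97M-V/def2-TZVP//B3LYP-D3(BJ)/def2-SVP in the gas phase on the exo meta path.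

Set the two para paths side by side: the barrier in electronic energy above the separated molecules at ωB97M-V/def2-TZVP//B3LYP-D3(BJ)/def2-SVP in the gas phase of the exo para path and that of the endo para path lie 0.7 kcal/mol apart, which counts as about the same. In the calculation, the endo para path and the exo para path lie too close to name a winner. What happens when you change the pairing? Among the endo paths, going from the endo para path to the endo meta path raises the barrier in electronic energy above the separated molecules at ωB97M-V/def2-TZVP//B3LYP-D3(BJ)/def2-SVP in the gas phase by 1.4 kcal/mol, from 8.7 kcal/mol to 10.1 kcal/mol. Among the exo paths, the barrier in electronic energy above the separated molecules at ωB97M-V/def2-TZVP//B3LYP-D3(BJ)/def2-SVP in the gas phase on the exo para path, 9.4 kcal/mol, is lower than that on the exo meta path, 10.5 kcal/mol. As for the two meta paths, the barrier in electronic energy above the separated molecules at ωB97M-V/def2-TZVP//B3LYP-D3(BJ)/def2-SVP in the gas phase on the exo meta path, 10.5 kcal/mol, and that on the endo meta path, 10.1 kcal/mol, are about the same. Across the four you have a range of 1.8 kcal/mol between the lowest and the highest value of the barrier in electronic energy above the separated molecules at ωB97M-V/def2-TZVP//B3LYP-D3(BJ)/def2-SVP in the gas phase in the series.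

Where do the transition states sit along the way? In the calculation, the transition state is early in all four paths. And which of the two new bonds has come further in each? For the para pairing, C4-C5 is further along than C2-C8 at the transition state of the endo para path, and at the transition state of the exo para path, C2-C8 is less advanced than C4-C5. For the meta pairing, at the transition state of the endo meta path, C2-C5 is further along than C4-C8, and at the transition state of the exo meta path, C4-C8 is less advanced than C2-C5.

Now go back to the dienophile. What charge do its two reacting carbons carry? The computed structures have -0.22 e on C5 at the transition state of the endo para path and -0.16 e on C8. Beside those stand -0.23 e on C5 at the transition state of the endo meta path and -0.15 e on C8. Next come -0.23 e on C5 at the transition state of the exo para path and -0.16 e on C8. Then you read -0.24 e on C5 at the transition state of the exo meta path and -0.15 e on C8.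

Finally, look past the saddle points to the four products, which differ only in how the groups are arranged around the new ring. Here the calculation lists them, in rising order of the reaction energy in electronic energy between the separate, relaxed molecules of the two sides at ωB97M-V/def2-TZVP//B3LYP-D3(BJ)/def2-SVP in the gas phase: the endo para path, -33.4 kcal/mol, and the exo para path, -33.0 kcal/mol, and the endo meta path, -32.8 kcal/mol, and the exo meta path, -32.7 kcal/mol, about the same.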